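The bonds to make and break, by their labels, come straight from the reaction as drawn: `C[C-:6]([CH:3]=[CH2:9])[N+:8]#[C:4]C>>C[C:6]1=[CH:3][CH2:9][C:4](C)=[N:8]1`. The step drawn here, read from left to right, is a 1,5-electrocyclisation of a C-vinyl nitrile ylide.

Start with the reactant, `[CH2:9]=[CH:3][C-:6](C)[N+:8]#[C:4]C`. It has no ring, and its reacting atoms run along one open chain: C9, C3, C6, N8, C4. C9 is the methylene end of the vinyl group, bearing two hydrogens and doubly bonded to C3. C3 bears one hydrogen and is joined to C6 by a single bond. C6 carries the formal minus charge, a methyl group and a single bond to N8. N8 carries the formal plus charge and a triple bond to C4, and C4 bears the second methyl group. The two formal charges sit on neighbouring atoms, C6 and N8, and the molecule as a whole is neutral.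

Now the changes. One new bond is needed: C4-C9 forms, joining the two ends of the chain. Nothing is drawn as breaking. C3-C9 drops to a single bond, and C6-C3 rises to a double bond. C6-N8 is a single line in both drawings. No hydrogen changes its atom, and both methyl groups stay where they are.

What is new in the product, `C[C:6]1=[CH:3][CH2:9][C:4](C)=[N:8]1`, is a five-membered ring of C6, C3, C9, C4 and N8, closed by C4-C9 and free of formal charges. C9 is now a ring methylene, C4 bears a double bond to N8, and C6 bears the double bond to C3.

Geometries from B3LYP-D3(BJ)/def2-SVP; on them electronic energies in the gas phase, barriers from the reactant at its lowest located minimum. -1.1 kcal/mol: by so much this step's barrier moves from B3LYP/def2-SVP, 14.4 kcal/mol, to B3LYP-D3(BJ)/def2-SVP, 13.3 kcal/mol. For that change the class's median is -0.8 kcal/mol over 66 steps computed alike; eight of ten lie between -1.5 kcal/mol and -0.2 kcal/mol; this step lies inside that span. A next step of this class computed alike: its barrier at B3LYP/def2-SVP plus the class's median, give or take 0.7 kcal/mol, is what to expect at B3LYP-D3(BJ)/def2-SVP: it held in eight of ten or more of these steps. For this step the sum is 13.6 kcal/mol and the barrier at B3LYP-D3(BJ)/def2-SVP 13.3 kcal/mol: 0.3 kcal/mol apart, within the allowance; taken as it is, the barrier at B3LYP/def2-SVP misses that at B3LYP-D3(BJ)/def2-SVP by 1.1 kcal/mol; this step is one of the 66 steps counted.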